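Let us begin with what the forecaster could see: the structures as drawn, the bonds that change, the level, the medium and what was asked. It could see no number of the calculation, so every energy and every distance had to come from the drawing alone.

Here is the step on the board: `F/[CH:7]=[CH:5]\[O:8][CH2:3][C:4]#[CH:6]>>F[C@@H:7]([CH:6]=[C:4]=[CH2:3])[CH:5]=[O:8]`. As drawn, from left to right, this step is a propargyl Claisen-type [3,3]-sigmatropic rearrangement to an allene.

We read the left side. O8 links C3 to C5. C5 carries a double bond to C7, and C7 bears the fluorine. C3 is joined to C4, and C4 is triple-bonded to C6. Across the arrow, C7-C6 forms and O8-C3 breaks, C5-O8 rises to a double bond, C7-C5 drops to a single bond, C3-C4 rises to a double bond, and C4-C6 goes from triple to double. The atoms O8, C3, C4, C6, C7 and C5 make up the ring of six atoms at the transition state.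

Now the forecaster's reasoning. The forecaster argued that attack on a linear alkyne carbon should be more demanding than attack on an alkene. It reasoned that the fluorine on C7 would reduce the push from the oxygen lone pair and cost some energy. The forecaster concluded that the barrier should stand above that of the same shift onto an alkene. For the geometry, the forecaster reasoned that the carbon-oxygen bond to the propargylic carbon should break easily, since the oxygen could already carry carbonyl character. The forecaster pictured partial bonds at both ends of the ring. It guessed one length for the breaking bond and one for the forming bond. The forecaster concluded that the allene and the carbonyl should be only partly developed and that the transition state should be central.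

We turn to the calculation, and we need a convention: what follows is electronic energy at ωB97M-V/def2-TZVP on geometries from B3LYP-D3(BJ)/def2-SVP in the gas phase wherever nothing else is named, with each barrier counted from the reactant at its lowest located minimum. How high is the climb? With the saddle point and the minima on both sides kept as optimised at B3LYP-D3(BJ)/def2-SVP, the barrier in electronic energy above the reactant at its lowest located minimum in the gas phase comes to 28.0 kcal/mol at B3LYP-D3(BJ)/def2-SVP, 27.3 kcal/mol at B3LYP/6-31G(d), 31.7 kcal/mol at ωB97X-D/6-311+G(d,p), 34.1 kcal/mol at ωB97X-D/def2-SVP and 31.6 kcal/mol at ωB97M-V/def2-TZVP. The blind forecast of 31.0 kcal/mol for the barrier in electronic energy above the reactant at its lowest located minimum at ωB97M-V/def2-TZVP//B3LYP-D3(BJ)/def2-SVP in the gas phase was 0.6 kcal/mol too low, which counts as a hit. Between the two sides of the step we have a reaction energy in electronic energy between the separate, relaxed molecules of the two sides at ωB97M-V/def2-TZVP//B3LYP-D3(BJ)/def2-SVP in the gas phase that comes to -25.3 kcal/mol.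

Now the saddle point itself, which has a single imaginary frequency of 512i cm-1. Along the path the bonds change in one stage. Within the mode, C7-C6 makes up 49% of the stretching of the two forming and breaking bonds in the imaginary mode, and O8-C3 makes up 51% of the stretching of the two forming and breaking bonds in the imaginary mode.

We take the forming bond from its finished form, C7-C6 measuring 1.51 Å at the product end of the path. The optimised saddle point then has C7-C6 measuring 2.25 Å at the transition state. The forecast of 2.25 Å for C7-C6 was exactly right, which counts as a hit.

We go to the other end of the ring, where the breaking bond starts out as O8-C3 measuring 1.43 Å at the reactant end of the path. The saddle point has O8-C3 measuring 1.84 Å at the transition state. The forecast of 1.95 Å for O8-C3 was 0.11 Å too long, which counts as a hit.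

What remains is the look of the transition state, and for that we want bond orders: the bond orders are of Wiberg's kind, in the IAO basis and the charges are IAO charges, at B3LYP-D3(BJ)/def2-SVP. At the two reacting ends we read a bond order of 0.30 for C7-C6 at the transition state and a bond order of 0.49 for O8-C3. Around C5 we find a bond order of 1.37 for C5-O8 and a bond order of 1.46 for C7-C5. Along the propargyl arm we find a bond order of 1.38 for C3-C4 and a bond order of 2.46 for C4-C6. How far have the two reacting bonds come? C7-C6 has covered 30% of the way to its product bond order, and O8-C3 has covered 47% of the way to its product bond order. The two forming and breaking bonds have made 39% of their change in bond order on average. The blind forecast that the transition state would be central does not hold: this is an early transition state.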